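How high is the barrier of this step, and how close can someone come to it, and to the lengths at its transition state, with only the structures to go on?

Let us go slowly and begin with what the forecaster could see. It had the structures, the list of bonds that change and the question; it had no number from the calculation. The step as drawn is `CC(C)(C)O[C@:9](Oc1ccccc1)([N@H+:8](Cc1ccccc1)[C@@H]1CC=C(c2c[nH]c3ccc(C#N)cc23)CC1)[O-:7].c1cc[c:6](=[O:1])[nH:4]c1>>O(C(C)(C)C)[C@:9]([OH:7])(Oc1ccccc1)[N:8](Cc1ccccc1)[C@@H]1CC=C(c2c[nH]c3c2cc(cc3)C#N)CC1.[n:4]1cccc[c:6]1[OH:1]`. The step is a proton relay via 2-pyridone that turns a zwitterionic tetrahedral adduct into the neutral one.

Read the left side with care. In the substrate, N8 bears H8 and a positive charge. It also carries a benzyl group and a cyclohexene ring, and that ring bears a cyanoindole. C9 carries N8, O7, a tert-butoxy group and a phenoxy group, and O7 bears a negative charge. In the pyridone, N4 bears H4 and C6 bears O1. On the right side, O7 bears the former H4, O1 bears the former H8, and both products are uncharged. So O7-H4 and H8-O1 form, while N8-H8 and N4-H4 break.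

The forecaster reasoned that in the gas phase nothing would stabilise the separated charges. It argued that O7 should be a strong base and that the proton on N8 should be strongly acidic. It judged that the tert-butoxy and phenoxy oxygens should temper that base only somewhat. The forecaster concluded that neutralising both charges should release much more energy than the pyridone would spend on tautomerising. It inferred that the step should be strongly downhill and the transition state early. The forecaster assumed that little movement of the heavy atoms would be needed. It expected a low electronic barrier, and it expected zero-point loss from the moving protons to reduce the free energy barrier further. The forecaster pictured H4 between N4 and O7 at the transition state, and it reasoned that H4 should sit slightly closer to N4 because the step would be early.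

That is the reasoning from the structures. Now to the numbers.

The origin of both energies and geometries is a neural network potential, OrbMol v2. For all that comes next, values are gas-phase free energy (1 atm, 298 K, low modes after Grimme), measured from the starting minimum; at the reactant end the molecules lie together as a single complex. For this step the calculation shows a barrier that comes to 5.7 kcal/mol. The blind forecast of 2.5 kcal/mol for the barrier ended up 3.2 kcal/mol too low. A single conformer and arrangement of the partners was followed, and a lower one is not ruled out.

Now to the geometry, proton by proton. GFN2-xTB gave the Wiberg bond orders. Take H8, the proton on N8. Its nitrogen side shows an N8-H8 distance of 1.04 Å at the path's start and an N8-H8 distance of 1.21 Å in the transition structure. Its oxygen side shows H8-O1 measuring 0.99 Å at the product end of the path and an H8-O1 distance of 1.31 Å in the transition structure. The computed bond orders for this proton are N8-H8 with a bond order of 0.53 and H8-O1 with a bond order of 0.35. In the heavy-atom frame, the two carbon-oxygen bonds carry C9-O7 with a bond order of 1.08 and O1-C6 with a bond order of 1.31.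

Then comes H4, the proton on N4, with N4-H4 with a bond order of 0.19 and O7-H4 with a bond order of 0.67. The optimised structures have N4-H4 at 1.04 Å at the reactant end and an N4-H4 distance of 1.53 Å in the transition structure. The guess of 1.22 Å for N4-H4 proved 0.31 Å too short. On the oxygen side of this proton stand an O7-H4 distance of 1.00 Å in the path's last minimum and an O7-H4 distance of 1.05 Å at the saddle. The guess of 1.28 Å for O7-H4 turned out 0.23 Å too long. The potential was trained to match ωB97M-V/def2-TZVPD. A correction fitted to DFT on similar steps lowered the energy of the saddle point by three tenths of a kcal/mol.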